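Question: for the addition drawn as `C=CC[N+:6](=[CH2:2])[O-:5].C=CC[CH:4]=[CH2:1]>>C=CC[N:6]1[CH2:2][C@H:4](CC=C)[CH2:1][O:5]1`, how high is the barrier, what are the lengths of the two new bonds at the saddle point, and where on the path does that saddle point lie?

The forecaster could see the two drawn reactants, the drawn product, the list of bonds that change, and the level and medium for which an answer was wanted. It could see no energy, no distance and no bond order from the calculation. To name the molecules: partner A is `C=CC[N+:6](=[CH2:2])[O-:5]`, which bears C2, O5 and N6, and partner B is `C=CC[CH:4]=[CH2:1]`, which bears C1 and C4. As drawn, C2-C4 forms and O5-C1 forms, and the product holds a ring of five atoms made of C1, C4, C2, N6 and O5. C4 carries the allyl chain of its molecule and C1 is a terminal methylene end. N6 carries an allyl group as well.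

The forecaster reasoned that only alkyl-type groups are present, so that the frontier orbital match would give an ordinary barrier. It reasoned further that this orientation, carbon to the substituted alkene carbon and oxygen to the terminal one, should be the less favourable of the two on electronic grounds. It also thought that the allyl chain of the alkene would come close to the other molecule in the endo arrangement, so it expected to pay something over what a plain ethylene would need. On the geometry, the forecaster assumed that both new bonds would still be stretched and only partly made at the saddle point. The carbon-carbon bond to the substituted carbon was expected to trail slightly, so the forecaster pictured it as a little longer than the carbon-oxygen bond to the terminal carbon. The forecaster judged that both distances would stand well away from their final single-bond values, and it inferred that the saddle point should come early.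

Now the calculation, geometry before energy. The optimised saddle point is endo, its reacting atoms form a ring of five atoms, and it has a single imaginary frequency of 419i cm-1. In it one finds C2-C4 measuring 2.17 Å at the transition state, against C2-C4 measuring 1.55 Å at the product end of the path. For this carbon-carbon distance, the blind forecast of 2.25 Å for C2-C4 at the transition state was 0.08 Å too long, which counts as a hit. The other new bond appears with O5-C1 measuring 2.10 Å, to be set beside O5-C1 measuring 1.43 Å at the product end of the path. The blind forecast of 2.10 Å for O5-C1 at the transition state was exactly right, which counts as a hit.

The next question is how far the bonding has come, and for that a convention is needed: bond orders are Wiberg bond orders in the IAO basis and charges are IAO charges, at B3LYP-D3(BJ)/def2-SVP. By this count C2-C4 stands at 42% of its change in bond order at the transition state, and O5-C1 stands at 38% of its change in bond order. Put side by side, the bond order of C2-C4 at the transition state, 0.40, and that of O5-C1, 0.37, are about the same. The bonds inside the two molecules answer with a bond order of 1.52 for C4-C1 at the transition state, a bond order of 1.35 for C2-N6 and a bond order of 1.22 for N6-O5. As a single figure, on average the two forming bonds stand at 40% of their change in bond order. Regarding the place of the saddle point on the path, the blind forecast that the transition state would be early holds: the saddle point is early.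

The energy remains. Its convention is this: unless something else is named, an energy here is an electronic energy at ωB97M-V/def2-TZVP on geometries from B3LYP-D3(BJ)/def2-SVP in the gas phase, and a barrier is counted from the separated molecules. The ring closure comes with a reaction energy of -34.6 kcal/mol in electronic energy between the separate, relaxed molecules of the two sides at ωB97M-V/def2-TZVP//B3LYP-D3(BJ)/def2-SVP in the gas phase. Across the methods applied to the same geometries, the barrier in electronic energy above the separated molecules in the gas phase, always with the saddle point and the minima on both sides as optimised at B3LYP-D3(BJ)/def2-SVP, comes to 8.1 kcal/mol at B3LYP-D3(BJ)/def2-SVP, 7.6 kcal/mol at B3LYP-D3(BJ)/6-31G(d), 9.6 kcal/mol at M06-2X/6-31G(d), 13.2 kcal/mol at ωB97X-D/6-311+G(d,p) and 14.0 kcal/mol at ωB97M-V/def2-TZVP. On the height of the barrier, the blind forecast of 15.0 kcal/mol for the barrier in electronic energy above the separated molecules at ωB97M-V/def2-TZVP//B3LYP-D3(BJ)/def2-SVP in the gas phase was 1.0 kcal/mol too high, which counts as a hit.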